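Student: Which bonds break when `CC[C@@]1(c2cccc(C#N)c2)CC(=O)O1` comes apart, and how high are the barriers on its two paths?

Tutor: Begin with what the two paths share. Both start from a four-membered ring, drawn with labels as `CC[C@@:1]1(c2cccc(C#N)c2)[CH2:3][C:5](=O)[O:2]1`. Read the ring atom by atom: C1 carries the ethyl group and the aryl ring with its cyano group, C3 is the methylene carbon, C5 is the carbonyl carbon, and O2 is the ring oxygen that joins C5 to C1. Each path is written as a single step that cuts two ring bonds sharing no atom, and each leaves two separate molecules. C1 keeps its ethyl group and its aryl ring on both paths.

They differ in which pair of ring bonds goes. On the loss of carbon dioxide path, `CC[C@@:1]1(c2cccc(C#N)c2)[CH2:3][C:5](=O)[O:2]1>>CC[C:1](c1cccc(C#N)c1)=[CH2:3].O=[C:5]=[O:2]`, C3-C5 breaks and C1-O2 breaks, while C3-C1 rises to a double bond and O2-C5 rises to a double bond. That leaves `C=C(CC)c1cccc(C#N)c1` and `O=C=O`. On the loss of a ketene path, `CC[C@:1]1(c2cccc(C#N)c2)[CH2:3][C:5](=O)[O:2]1>>CC[C:1](c1cccc(C#N)c1)=[O:2].O=[C:5]=[CH2:3]`, C3-C1 breaks and O2-C5 breaks, while C3-C5 rises to a double bond and C1-O2 rises to a double bond. That leaves `CCC(=O)c1cccc(C#N)c1` and `C=C=O`. The reactants drawn for the two paths are mirror images, but either enantiomer can take either path. The four ring bonds simply swap roles between the paths, and the ring oxygen ends up in a different product on each.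

Three questions are open. How far has each breaking bond come at its transition state? How high is each barrier? And what differs between the two transition states?

Take the bonds, and fix the terms for them. The charges are IAO charges and the bond orders are of Wiberg's kind, in the IAO basis, at B3LYP-D3(BJ)/def2-SVP. Of the pair that breaks on the loss of carbon dioxide path, which has come further? C1-O2 is further along than C3-C5 at the transition state of the loss of carbon dioxide path. In the calculation, C1-O2 has made 82% of its change in bond order at the transition state of the loss of carbon dioxide path, and C3-C5 has made 35% of its change in bond order. Now ask the same of the other pair. Here, at the transition state of the loss of a ketene path, C3-C1 is further along than O2-C5. In numbers, C3-C1 has made 71% of its change in bond order at the transition state of the loss of a ketene path, and O2-C5 has made 44% of its change in bond order. And where does each saddle point stand along its path? The transition state is central in both paths.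

Now the heights of the two transition states. The level is ωB97M-V/def2-TZVP//B3LYP-D3(BJ)/def2-SVP in the gas phase and the energies are given in electronic energy, unless something else is named; a barrier is counted from the reactant at its lowest located minimum. Set side by side, going from the loss of a ketene path to the loss of carbon dioxide path lowers the barrier in electronic energy above the reactant at its lowest located minimum at ωB97M-V/def2-TZVP//B3LYP-D3(BJ)/def2-SVP in the gas phase by 15.7 kcal/mol, from 55.1 kcal/mol to 39.4 kcal/mol. For the verdict, the loss of carbon dioxide path is favoured over the loss of a ketene path, of the paths computed. Beside that stands a second pair of barriers: the barrier in electronic energy above the reactant at its lowest located minimum at B3LYP-D3(BJ)/def2-SVP in the gas phase on the loss of carbon dioxide path, 33.9 kcal/mol, is lower than that on the loss of a ketene path, 48.6 kcal/mol. And what of the two sides of each equation? The reaction energy in electronic energy between the separate, relaxed molecules of the two sides at ωB97M-V/def2-TZVP//B3LYP-D3(BJ)/def2-SVP in the gas phase on the loss of a ketene path, 27.4 kcal/mol, is higher than that on the loss of carbon dioxide path, -6.7 kcal/mol.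

Next, the four ring atoms at the two transition states, one at a time. For the methylene carbon, the charge on C3 at the transition state of the loss of a ketene path, -0.45 e, is more negative than that at the transition state of the loss of carbon dioxide path, -0.37 e. For the carbon with the ethyl group, the charge on C1 at the transition state of the loss of carbon dioxide path, 0.24 e, is more negative than that at the transition state of the loss of a ketene path, 0.35 e. At the carbonyl carbon, the charge on C5 at the transition state of the loss of carbon dioxide path, 0.57 e, is more positive than that at the transition state of the loss of a ketene path, 0.46 e. That leaves the ring oxygen, where the charge on O2 at the transition state of the loss of a ketene path, -0.38 e, is more positive than that at the transition state of the loss of carbon dioxide path, -0.54 e. Does the charge on O2 at the transition state go along with the barrier here?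

In this pair the lower barrier in electronic energy above the reactant at its lowest located minimum at ωB97M-V/def2-TZVP//B3LYP-D3(BJ)/def2-SVP in the gas phase goes with the more negative charge on O2 at the transition state.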